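Which alkene carbon of `C/C=C\C=O` ends up bonded to the methylene end of `[CH2-][N+]#CC(C)(C)C`?

The two molecules meet as drawn in `CC(C)(C)[C:6]#[N+:7][CH2-:5].C/[CH:1]=[CH:3]\C=O>>CC(C)(C)[C:6]1=[N:7][CH2:5][C@@H:3](C=O)[C@H:1]1C`. In the chain molecule, the methylene carbon C5 carries the formal negative charge and is bonded to N7, which carries the formal positive charge. N7 is triple-bonded to C6, and C6 bears the tert-butyl group. In the other molecule, C1 carries a methyl group, C3 carries the formyl group, and a double bond joins them. C5 and C6 stand at the two ends of the chain, and C1 and C3 at the two ends of the double bond, so a ring can close in two ways.

Which bonds does each way make? The formyl-bearing carbon at unsubstituted carbon path forms C6-C1 and C5-C3, and gives `C[C@H:1]1[C:6](C(C)(C)C)=[N:7][CH2:5][C@H:3]1C=O`. The formyl-bearing carbon at substituted carbon path forms C6-C3 and C5-C1, and gives `C[C@@H:1]1[CH2:5][N:7]=[C:6](C(C)(C)C)[C@@H:3]1C=O`. Each of these products holds a five-membered ring. On each path two bonds form, C1-C3 drops to a single bond and C6-N7 drops to a double bond; the paths differ in which end meets which.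

Three things stay open. How far have the new bonds come at each transition state? What barrier does each path have? And how do the charges at the two transition states compare?

Start with the bonds. The bond orders are of Wiberg's kind, in the IAO basis and the charges are IAO charges, at B3LYP-D3(BJ)/def2-SVP. The transition state of the formyl-bearing carbon at unsubstituted carbon path has the carbonyl group turned s-trans to the reacting C1-C3 double bond. There, C6-C1 has covered 28% of the way to its product bond order at the transition state of the formyl-bearing carbon at unsubstituted carbon path, and C5-C3 has covered 15% of the way to its product bond order. The transition state of the formyl-bearing carbon at substituted carbon path has the carbonyl group s-trans to the C1-C3 double bond as well. Here, C6-C3 has covered 13% of the way to its product bond order at the transition state of the formyl-bearing carbon at substituted carbon path, and C5-C1 has covered 26% of the way to its product bond order. As for where these saddle points stand on the way from the molecules to the rings, the transition state is early in both paths.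

What barriers go with these two structures? What follows is electronic energy at ωB97M-V/def2-TZVP on geometries from B3LYP-D3(BJ)/def2-SVP in the gas phase, with each barrier counted from the separated molecules, wherever nothing else is named. In the calculation, going from the formyl-bearing carbon at unsubstituted carbon path to the formyl-bearing carbon at substituted carbon path lowers the barrier in electronic energy above the separated molecules at ωB97M-V/def2-TZVP//B3LYP-D3(BJ)/def2-SVP in the gas phase by 1.5 kcal/mol, from 0.0 kcal/mol to -1.5 kcal/mol. On this count, the formyl-bearing carbon at substituted carbon path is favoured over the formyl-bearing carbon at unsubstituted carbon path, of the paths computed. For comparison, the barrier in electronic energy above the separated molecules at B3LYP-D3(BJ)/def2-SVP in the gas phase on the formyl-bearing carbon at unsubstituted carbon path, -1.9 kcal/mol, is higher than that on the formyl-bearing carbon at substituted carbon path, -4.6 kcal/mol.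

What of the two sides of the whole change? The ring closed through C5-C3 comes with a reaction energy of -73.9 kcal/mol in electronic energy between the separate, relaxed molecules of the two sides at ωB97M-V/def2-TZVP//B3LYP-D3(BJ)/def2-SVP in the gas phase on the formyl-bearing carbon at unsubstituted carbon path. Its rival, closed through C5-C1, comes with a reaction energy of -74.9 kcal/mol in electronic energy between the separate, relaxed molecules of the two sides at ωB97M-V/def2-TZVP//B3LYP-D3(BJ)/def2-SVP in the gas phase on the formyl-bearing carbon at substituted carbon path.

Where do the two transition states part in charge? Take the carbon that bears the tert-butyl group: the charge on C6 at the transition state of the formyl-bearing carbon at unsubstituted carbon path, 0.06 e, is more negative than that at the transition state of the formyl-bearing carbon at substituted carbon path, 0.09 e. On the alkene side, one path has a charge of -0.09 e on C1 at the transition state of the formyl-bearing carbon at unsubstituted carbon path beside a charge of -0.24 e on C3. The other path has a charge of -0.22 e on C3 at the transition state of the formyl-bearing carbon at substituted carbon path beside a charge of -0.11 e on C1. At the methylene carbon, the charge on C5 at the transition state of the formyl-bearing carbon at substituted carbon path, -0.27 e, is more negative than that at the transition state of the formyl-bearing carbon at unsubstituted carbon path, -0.22 e.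

And how does the charge on C5 line up with the barrier in this pair?

In this pair the lower barrier in electronic energy above the separated molecules at ωB97M-V/def2-TZVP//B3LYP-D3(BJ)/def2-SVP in the gas phase goes with the more negative charge on C5 at the transition state.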